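The bonds to be made in `CC(=O)[CH:1]=[N+:2]=[N-:8].CCC(=O)/[CH:6]=[CH:7]/C>>CCC(=O)[C@@H:6]1[N:8]=[N:2][C@@H:1](C(C)=O)[C@H:7]1C` are C1-C7 and N8-C6. Two bonds form, then, and both are absent from the reactants as drawn. On the alkene side C7-C6 drops to a single bond, and on the diazo side C1-N2 drops to a single bond, in the same step. Let us write down what each atom carries. C1 bears the acetyl group and a hydrogen, and it is bonded to N2, which holds the formal positive charge. N8, at the end of that chain, holds the formal negative charge. C6 bears the propanoyl group, and C7 bears a methyl group. In the product, C1, N2, N8, C6 and C7 make up a ring of five atoms.

The step drawn here, read from left to right, is a 1,3-dipolar cycloaddition of a diazo compound to an alkene.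

We have one set of geometries to work with. The saddle point and the minima on both sides are optimised at B3LYP-D3(BJ)/def2-SVP, and at the saddle point the reacting atoms form a ring of five atoms. Every other level we put up here is a single point on those geometries. How high is the barrier at the level that found the saddle point? What do the other levels give? And how far does each of them stand from the geometry's own level?

Here the level is B3LYP-D3(BJ)/def2-SVP in the gas phase, energies are told in electronic energy and a barrier is measured from the separated molecules, save where something else is named.

We begin at home, where the calculation gives a 12.7 kcal/mol barrier at B3LYP-D3(BJ)/def2-SVP in the gas phase, in electronic energy, above the separated molecules. Now we take the single points in turn, and the step carries a 14.0 kcal/mol barrier at M06-2X/6-31G(d)//B3LYP-D3(BJ)/def2-SVP in the gas phase, in electronic energy, above the separated molecules. Next on the board comes a 13.9 kcal/mol barrier at PBE0-D3(BJ)/def2-TZVP//B3LYP-D3(BJ)/def2-SVP in the gas phase, in electronic energy, above the separated molecules. The third single point brings an 18.1 kcal/mol barrier at ωB97X-D/def2-TZVP//B3LYP-D3(BJ)/def2-SVP in the gas phase, in electronic energy, above the separated molecules.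

Now the other end of the step, the ring against the two separate reactants. At home we write down a reaction energy of -21.8 kcal/mol at B3LYP-D3(BJ)/def2-SVP in the gas phase, in electronic energy, between the separate, relaxed molecules of the two sides. The single points, in the same order, start with a reaction energy of -31.0 kcal/mol at M06-2X/6-31G(d)//B3LYP-D3(BJ)/def2-SVP in the gas phase, in electronic energy, between the separate, relaxed molecules of the two sides. Then we have a reaction energy of -26.1 kcal/mol at PBE0-D3(BJ)/def2-TZVP//B3LYP-D3(BJ)/def2-SVP in the gas phase, in electronic energy, between the separate, relaxed molecules of the two sides. Our list closes with a reaction energy of -24.6 kcal/mol at ωB97X-D/def2-TZVP//B3LYP-D3(BJ)/def2-SVP in the gas phase, in electronic energy, between the separate, relaxed molecules of the two sides.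

That leaves the distance of each level from home, and we keep to the same order for the barrier. Set against B3LYP-D3(BJ)/def2-SVP, M06-2X/6-31G(d)//B3LYP-D3(BJ)/def2-SVP raises the barrier, counted from the separated molecules, by 1.3 kcal/mol; both barriers are in electronic energy in the gas phase. We move to the next line on the board: set against B3LYP-D3(BJ)/def2-SVP, PBE0-D3(BJ)/def2-TZVP//B3LYP-D3(BJ)/def2-SVP raises the barrier, counted from the separated molecules, by 1.2 kcal/mol; both barriers are in electronic energy in the gas phase. And for the third single point, set against B3LYP-D3(BJ)/def2-SVP, ωB97X-D/def2-TZVP//B3LYP-D3(BJ)/def2-SVP raises the barrier, counted from the separated molecules, by 5.4 kcal/mol; both barriers are in electronic energy in the gas phase.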